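`C/[CH:3]=[CH:9]/[CH:5]=[CH2:2].C[N:1]=[O:6]>>C[C@H:3]1[CH:9]=[CH:5][CH2:2][O:6][N:1]1C`

`[CH2:3]=[CH:9][CH:5]=[CH2:2].C[N:1]=[O:6]>>C[N:1]1[CH2:3][CH:9]=[CH:5][CH2:2][O:6]1`

One class holds both reactions shown: taken from left to right as drawn, either one is a hetero-Diels-Alder reaction of a diene with a heterodienophile.

One group separates the two reactions: the hydrogen member has a hydrogen at C3 where the methyl member has a methyl group. On the left-hand side of each reaction stand two separate molecules, a diene with the carbons C3, C9, C5 and C2 in a row and the heterodienophile with its N1-O6 double bond. On the right-hand side stands one molecule, a six-membered ring of C3, C9, C5, C2, O6 and N1. That ring has two new bonds, C3-N1 and C2-O6, which the left-hand side lacks. C3-C9, C5-C2 and N1-O6 each drop to a single bond, and C9-C5 rises to a double bond. The changed group sits directly on an atom whose bonds change: on the left-hand side on the diene terminus C3, doubly bonded to C9, and on the right-hand side on the ring carbon C3, bonded to N1 and C9.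

A reaction energy is, for both members, the difference between the separate, relaxed molecules of the two sides, left-hand side subtracted from right-hand side; lower means more negative or less positive, and a lower member is named only where the two differ by more than 1.0 kcal/mol; neither kind of energy has structures of its own: structures and harmonic frequencies are those of B3LYP-D3(BJ)/def2-SVP; the four reaction energies are computed at B3LYP-D3(BJ)/def2-SVP for the gas phase; the conditions behind a free energy are an ideal gas at 1 atm for each molecule, and 298.15 K; both reactions join two molecules into one; the entropy lost with the free motion of two molecules enters only the free energy, with a plus sign.

Taken in electronic energy, the reaction energy is -32.6 kcal/mol in the methyl member's case and -36.1 kcal/mol in the hydrogen member's, so that the hydrogen member lies 3.5 kcal/mol lower.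

The reaction energies in free energy are -13.0 kcal/mol (the methyl member) and -17.4 kcal/mol (the hydrogen member); the two differ by 4.4 kcal/mol, with the hydrogen member the lower.

On paper, the hydrogen member's reaction forwards and the methyl member's backwards add up to an exchange, whose energy is the hydrogen member's reaction energy less the methyl member's.

From electronic energy to free energy, +19.6 kcal/mol is the shift of the methyl member's reaction energy and +18.7 kcal/mol that of the hydrogen member's; that takes the difference from -3.5 kcal/mol to -4.4 kcal/mol: a change of 0.9 kcal/mol.

Within the class (479 counted pairs from 470 reactions), a pair's difference changes by a median of 0.3 kcal/mol, against 18.9 kcal/mol for a reaction energy alone, both as sizes; in eight pairs out of ten the change is 0.7 kcal/mol or less; for the 337 pairs that can be ranked in electronic energy, the ranking in free energy is the same in 317, reversed in none and too close to call in 20; that count includes this pair.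

Looking ahead to the next pair of this class, the difference in electronic energy is kept as the estimate in free energy, with 0.7 kcal/mol either way covering eight cases out of ten; in 317 of the 337 ranked pairs the lower member stays the same; the 0.3 kcal/mol of a difference compares with 18.9 kcal/mol for a reaction energy on its own: at least double; what is measured is the change of the kind of energy, not the error of the harmonic treatment.

The rule, applied to this pair, misses by 0.9 kcal/mol, outside the 0.7 kcal/mol allowed; the ranking is the same both times: the hydrogen member lies lower in electronic energy and in free energy.

How often such an estimate holds was counted on some computed cases of the class; for further cases it may hold less often.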